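`C[N:3]1[C:4](=[O:5])[C:7](=[O:1])[CH:9]=[C:2]1c1cccc(F)c1`

N3-C4 and C4-C7 are the two bonds that have to break in this reaction: `C[N:3]1[C:4](=[O:5])[C:7](=[O:1])[CH:9]=[C:2]1c1cccc(F)c1>>C/[N:3]=[C:2](\c1cccc(F)c1)[CH:9]=[C:7]=[O:1].[C-:4]#[O+:5]`.

The step drawn here, read from left to right, is a loss of carbon monoxide from a pyrrole-2,3-dione to an imidoylketene.

What is the reactant? It is a five-membered ring of N3, C4, C7, C9 and C2. N3 bears a methyl group and is bound to C4 and C2. C4 carries O5 as a carbonyl oxygen, C7 carries O1 in the same way, and the two carbonyl carbons are joined directly by C4-C7. C9 bears one hydrogen and is double-bonded to C2. C2 bears the aryl group, a phenyl ring with a fluorine meta to the point of attachment.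

What happens at C4? Its two ring bonds are the two that go: N3-C4 breaks and C4-C7 breaks. C4 then holds nothing but O5, and the double bond C4-O5 becomes the triple bond of carbon monoxide, drawn with a negative charge on C4 and a positive charge on O5.

What happens in the rest of the ring? The ring is open now, and N3, C2, C9 and C7 stand in a chain in that order. No bond forms between atoms that were apart. N3-C2 rises to a double bond. C9-C2 drops to a single bond. C7-C9 rises to a double bond. O1 stays on C7, drawn as a double bond on both sides.

What is new in the other product? `C/[N:3]=[C:2](/[CH:9]=[C:7]=[O:1])c1cccc(F)c1` is an open chain with an imine at N3 and C2 and a ketene at C9, C7 and O1. N3 now has the methyl group and C2 as its two neighbours, and C7 bears C9 and O1 alone.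

Both barriers count from the reactant at its lowest located minimum, at B3LYP-D3(BJ)/def2-SVP, with geometries and harmonic frequencies of that level, as an ideal gas at 298.15 K and 1 atm; in this class one molecule passes through the saddle point.

From electronic to Gibbs free energy a barrier adds three changes: zero-point energy, thermal enthalpy, and entropy times minus the temperature.

In electronic energy 45.1 kcal/mol, in free energy 40.4 kcal/mol: this reaction's correction comes to -4.7 kcal/mol.

By itself the entropy term is -2.0 kcal/mol: on one molecule's way to the saddle point, translation and nearly all rotation stay as they were.

In the 176 reactions counted for this class the median correction is -4.8 kcal/mol, four in five from -5.5 kcal/mol to -4.2 kcal/mol; here it lies inside that range.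

A margin of 0.7 kcal/mol around the electronic barrier less 4.8 kcal/mol took in at least four in five of these reactions: keep it for a further reaction.

For this reaction the median correction gives 40.3 kcal/mol, the computed barrier 40.4 kcal/mol: a gap of 0.1 kcal/mol, inside the margin.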